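In `O=[CH:4][OH:8]` the carbon C4 carries the hydrogen H4, a doubly bound oxygen and the oxygen O8, which bears the hydrogen H8. In `[H]/[N:5]=[C:1](/C)O` the carbon C1 carries a methyl group and a hydroxyl group and is doubly bound to N5, which bears one hydrogen. The two sides of the reaction place H4 on C1 and the former H8 on N5: C1-H4 forms, N5-H8 forms, C4-H4 breaks and O8-H8 breaks. C4-O8 rises to a double bond in `O=[C:4]=[O:8]`, and C1-N5 drops to a single bond in `C[CH:1]([NH2:5])O`, where C1 holds the methyl group, the hydroxyl group, the former H4 and the amino group. At the saddle point of this step the reacting atoms C1, H4, C4, O8, H8 and N5 form a ring of six atoms. The saddle point and the minima on both sides were optimised at B3LYP-D3(BJ)/def2-SVP in the gas phase, and every other level enters as a single point on those geometries. How high is the barrier at the geometry's own level? What do the other levels give for the same structures, and by how much does each barrier differ from the first? Unless something else is named, an energy here is an electronic energy at B3LYP-D3(BJ)/def2-SVP in the gas phase, and a barrier is counted from the separated molecules. The calculation assigns this step a barrier of 17.8 kcal/mol in electronic energy above the separated molecules at B3LYP-D3(BJ)/def2-SVP in the gas phase. The change from one side of the reaction to the other comes with a reaction energy of -18.5 kcal/mol in electronic energy between the separate, relaxed molecules of the two sides at B3LYP-D3(BJ)/def2-SVP in the gas phase. Another level, applied to the same structures, yields a barrier of 28.4 kcal/mol in electronic energy above the separated molecules at M06-2X/def2-TZVP//B3LYP-D3(BJ)/def2-SVP in the gas phase. For the two sides of the reaction the single points yield a reaction energy of -18.9 kcal/mol in electronic energy between the separate, relaxed molecules of the two sides at M06-2X/def2-TZVP//B3LYP-D3(BJ)/def2-SVP in the gas phase. Going from B3LYP-D3(BJ)/def2-SVP to M06-2X/def2-TZVP//B3LYP-D3(BJ)/def2-SVP, in electronic energy in the gas phase, raises the barrier, counted from the separated molecules, by 10.6 kcal/mol. The remaining level, on the same geometries, assigns the step a barrier of 27.7 kcal/mol in electronic energy above the separated molecules at ωB97M-V/def2-TZVP//B3LYP-D3(BJ)/def2-SVP in the gas phase. The two sides of the reaction are separated by a reaction energy of -19.0 kcal/mol in electronic energy between the separate, relaxed molecules of the two sides at ωB97M-V/def2-TZVP//B3LYP-D3(BJ)/def2-SVP in the gas phase. Going from B3LYP-D3(BJ)/def2-SVP to ωB97M-V/def2-TZVP//B3LYP-D3(BJ)/def2-SVP, in electronic energy in the gas phase, raises the barrier, counted from the separated molecules, by 9.9 kcal/mol.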